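`N#Cc1cccc(/[C:9](=[CH:3]/[CH:7]=[CH2:5])[CH:6]=[CH2:2])c1`

One bond has to be made here: C5-C2 forms between the two terminal methylene carbons of the triene `[CH2:5]=[CH:7]/[CH:3]=[C:9](\[CH:6]=[CH2:2])c1cccc(C#N)c1`. No bond breaks outright. Three double bonds give way as the ring closes: C5-C7 drops to a single bond, C3-C9 drops to a single bond, and C6-C2 drops to a single bond. Between them, C7-C3 rises to a double bond and C9-C6 rises to a double bond. The labelled reaction is `N#Cc1cccc(/[C:9](=[CH:3]/[CH:7]=[CH2:5])[CH:6]=[CH2:2])c1>>N#Cc1cccc([C:9]2=[CH:6][CH2:2][CH2:5][CH:7]=[CH:3]2)c1`. The product `N#Cc1cccc([C:9]2=[CH:6][CH2:2][CH2:5][CH:7]=[CH:3]2)c1` is a six-membered ring holding two double bonds and two adjacent methylene groups. The aryl group with its cyano substituent stays on C9 throughout and takes no part in the list of changing bonds.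

The saddle point and the minima on both sides of it were optimised at B3LYP-D3(BJ)/def2-SVP in the gas phase. Every other level discussed below is a single point on those geometries. Two questions are then open for this case. How high is the barrier of the ring closure? By how much does that number differ when another level is applied to the same structures?

As to the convention, barriers are counted from the reactant at its lowest located minimum; unless something else is named they are given in electronic energy, in the gas phase, at B3LYP-D3(BJ)/def2-SVP.

The shifts are taken in the order of the levels' names, beginning with the two that keep the parent functional. Set against B3LYP-D3(BJ)/def2-SVP, B3LYP/6-31G(d)//B3LYP-D3(BJ)/def2-SVP raises the barrier, counted from the reactant at its lowest located minimum, by 1.3 kcal/mol, both in electronic energy in the gas phase (this shift includes the effect of dropping the dispersion correction). With the dispersion term kept, set against B3LYP-D3(BJ)/def2-SVP, B3LYP-D3(BJ)/6-31G(d)//B3LYP-D3(BJ)/def2-SVP moves the barrier, counted from the reactant at its lowest located minimum, by 0.0 kcal/mol, which counts as about the same, both in electronic energy in the gas phase. Next in the series, set against B3LYP-D3(BJ)/def2-SVP, M06-2X/6-31G(d)//B3LYP-D3(BJ)/def2-SVP raises the barrier, counted from the reactant at its lowest located minimum, by 1.6 kcal/mol, both in electronic energy in the gas phase. Two levels built on the range-separated functional remain. Set against B3LYP-D3(BJ)/def2-SVP, ωB97X-D/def2-SVP//B3LYP-D3(BJ)/def2-SVP raises the barrier, counted from the reactant at its lowest located minimum, by 1.7 kcal/mol, both in electronic energy in the gas phase. For the other of the pair, set against B3LYP-D3(BJ)/def2-SVP, ωB97X-D/6-311+G(d,p)//B3LYP-D3(BJ)/def2-SVP raises the barrier, counted from the reactant at its lowest located minimum, by 2.6 kcal/mol, both in electronic energy in the gas phase.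

What these shifts show concerns this one saddle point and these levels alone; which value stands closest to the truth is left open by the calculations. For the absolute values, the barrier in electronic energy above the reactant at its lowest located minimum in the gas phase, always with the saddle point and the minima on both sides as optimised at B3LYP-D3(BJ)/def2-SVP, comes to 26.6 kcal/mol at B3LYP-D3(BJ)/def2-SVP, 27.9 kcal/mol at B3LYP/6-31G(d), 26.6 kcal/mol at B3LYP-D3(BJ)/6-31G(d), 28.2 kcal/mol at M06-2X/6-31G(d), 29.2 kcal/mol at ωB97X-D/6-311+G(d,p) and 28.3 kcal/mol at ωB97X-D/def2-SVP.

The energy of the ring closure itself is a separate matter. At the geometry's own level the calculation gives a reaction energy in electronic energy between the separate, relaxed molecules of the two sides at B3LYP-D3(BJ)/def2-SVP in the gas phase that comes to -18.8 kcal/mol. The single point next in the series yields a reaction energy in electronic energy between the separate, relaxed molecules of the two sides at B3LYP/6-31G(d)//B3LYP-D3(BJ)/def2-SVP in the gas phase that comes to -18.0 kcal/mol. Then comes a reaction energy in electronic energy between the separate, relaxed molecules of the two sides at B3LYP-D3(BJ)/6-31G(d)//B3LYP-D3(BJ)/def2-SVP in the gas phase that comes to -18.7 kcal/mol. The fourth level returns a reaction energy in electronic energy between the separate, relaxed molecules of the two sides at M06-2X/6-31G(d)//B3LYP-D3(BJ)/def2-SVP in the gas phase that comes to -22.4 kcal/mol. The remaining pair begins with a reaction energy in electronic energy between the separate, relaxed molecules of the two sides at ωB97X-D/def2-SVP//B3LYP-D3(BJ)/def2-SVP in the gas phase that comes to -24.0 kcal/mol. The series closes with a reaction energy in electronic energy between the separate, relaxed molecules of the two sides at ωB97X-D/6-311+G(d,p)//B3LYP-D3(BJ)/def2-SVP in the gas phase that comes to -21.1 kcal/mol.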